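Student: How high is the barrier when `O[C@H]1CN2C[C@@H]12` rearranges to `CN1C[C@@H]2O[C@@H]21`, and what does the saddle point look like?

Let me begin with a forecaster who tried this question blind. It had the two drawn structures, the list of bonds that change, and the name of the method. It had no energy, no distance and no bond order from any calculation. With labels on the reacting atoms the step is `C1[C@H]([OH:6])[C@H:3]2N1[CH2:8]2>>C1[C@@H]2[O:6][C@@H:3]2N1[CH3:8]`.

Read the drawing yourself before we go on. In the reactant, O6 carries H6 and sits on the ring carbon next to C3. C3 and C8 share a three-membered ring with the nitrogen. In the product, O6 is bonded to C3, which gives a three-membered ring holding the oxygen, and C8 is a methyl carbon on the nitrogen. Four bonds change between the two drawings. O6-H6 breaks and C8-C3 breaks. C8-H6 forms and O6-C3 forms. The four atoms O6, H6, C8 and C3 make up a ring of four at the transition state.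

Now the reasoning of the forecaster. The forecaster reasoned that a hydrogen handed from oxygen to carbon within a ring of four atoms should be costly, with pinched angles. It reasoned that C8 would take up the hydrogen only as its bond to C3 lengthened. The forecaster judged that opening one three-membered ring and closing another would leave the two sides close to even in energy. With no driving force to shift it, the transition state was expected to be central. The bond between C8 and C3 was expected to be clearly stretched but still short of a nonbonded distance. The hydrogen was expected to be shared between O6 and C8, with the bond to oxygen stretched only in part. For the barrier, the forecaster thought of the range it held to be typical of four-centre hydrogen shifts.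

Next, the geometry that the calculation gives. For the two breaking bonds the calculation gives an O6-H6 distance of 0.98 Å in the reactant as the data set optimised it and a C8-C3 distance of 1.48 Å. The saddle point shows C8-H6 at 1.17 Å and O6-C3 at 2.43 Å and O6-H6 at 1.80 Å and C8-C3 at 1.81 Å at the transition state. For the two forming bonds the calculation gives a C8-H6 distance of 1.10 Å in the product as the data set optimised it and an O6-C3 distance of 1.46 Å. The motion at the saddle point has a single imaginary frequency of 490i cm-1.

Distances are one measure; bond orders are another. A word on definitions: bond orders are Wiberg bond orders in the IAO basis and charges are IAO charges, at B3LYP-D3(BJ)/def2-SVP on the data set's geometries. On how far the bonds to hydrogen have come: O6-H6 has made 85% of its change in bond order at the transition state, and C8-H6 has made 76% of its change in bond order. On the two bonds at C3: C8-C3 has made 58% of its change in bond order, and O6-C3 has made 16% of its change in bond order. For the ring of four as a whole, the four forming and breaking bonds have made 59% of their change in bond order on average. The charges tell where the electrons sit at that point: the calculation gives a charge of -0.67 e on O6, a charge of -0.30 e on C8 and a charge of 0.12 e on C3.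

Now your question about height can be taken up. A convention comes before the numbers: energies are given in electronic energy at B97-D3/def2-mSVP in the gas phase, unless something else is named, and a barrier is counted from the reactant as the data set optimised it. The energies at B97-D3/def2-mSVP are those of the data set of Grambow, Pattanaik and Green; the set checked that the motion of the imaginary mode fits the bonds that change and reports no path followed down from the saddle point; bond orders, charges and any energy named at B3LYP-D3(BJ)/def2-SVP are ours, on the data set's geometries. For the forward direction the calculation gives a barrier of 72.6 kcal/mol in electronic energy at B97-D3/def2-mSVP in the gas phase (above the reactant as the data set optimised it). Between the two sides it gives a reaction energy of 0.2 kcal/mol in electronic energy at B97-D3/def2-mSVP in the gas phase (between the two sides as the data set optimised them). For the way back it gives a reverse barrier of 72.4 kcal/mol in electronic energy at B97-D3/def2-mSVP in the gas phase (above the product as the data set optimised it). A second functional on the same geometries gives a barrier of 80.3 kcal/mol in electronic energy at B3LYP-D3(BJ)/def2-SVP//B97-D3/def2-mSVP in the gas phase (above the reactant as the data set optimised it).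

That leaves the four guesses, item by item. On the position of the saddle point: the blind forecast that the transition state would be central holds: the saddle point is central. On the carbon-carbon bond: the blind forecast of 2.05 Å for C8-C3 at the transition state came out 0.24 Å too long. On the bond from oxygen to hydrogen: the forecast of 1.25 Å for O6-H6 came out 0.55 Å too short. On the height: the blind forecast of 46.0 kcal/mol for the barrier in electronic energy at B97-D3/def2-mSVP in the gas phase (above the reactant as the data set optimised it) came out 26.6 kcal/mol too low.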